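The step in front of me is `C(c1n2c(cc([C:3](/[CH:2]=[CH:7]/c3cc(OC)c(OC)c(c3)OC)=O)c1C)ccc2)(c1ccccc1)=O.COC(=O)C[S-:5]>>c1([C@H:7](/[CH:2]=[C:3](\c2c(C)c(n3cccc3c2)C(=O)c2ccccc2)[O-])[S:5]CC(OC)=O)cc(OC)c(c(OC)c1)OC`. At first sight the forecaster thought the soft sulfur anion should attack C7. Read left to right, the step is a conjugate addition of a thiolate to an unsaturated carbonyl compound. I follow its reasoning one link at a time. It reasoned that charge would run from S5 through the C7-C2 double bond onto the oxygen on C3. The forecaster argued that a bare anion in the gas phase would be poorly stabilised. It thought the delocalised enolate would be a much better home for that charge. It also expected the electron-poor indolizine and its benzoyl group to spread the charge further, but this was a mistake: the indolizine sits on C3, the enolate's middle carbon, so the charge cannot delocalise into either group. In the forecaster's view, both factors should favour the attack.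

Now the other side of the ledger. The forecaster reasoned that the thiolate would have to give up part of its contacts with aromatic and vinyl hydrogens. It thought the attack would cost the conjugation between the trimethoxyphenyl group and the enone. It also expected that group to make C7 less electrophilic. The forecaster assumed the ester group would slightly weaken the thiolate as a nucleophile. It judged that a real barrier would remain.

One more item goes on my list: the forming bond. The forecaster expected C7-S5 at the saddle to be longer than a finished single bond between sulfur and carbon, because it pictured a large sulfur atom and an early step.

I have the forecast. Now I turn to the calculation, and I fix one convention: energies are gas-phase electronic energy, counted from the two partners' complex. Structures and energies were produced by OrbMol v2 (a neural network potential). The potential mimics ωB97M-V in def2-TZVPD. Geometries and energies both include a correction from a small network trained on like steps at the potential's target DFT level.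

I take the energy of the step next. I write down an activation barrier of 6.1 kcal/mol. The blind forecast of 8.0 kcal/mol for the barrier proved 1.9 kcal/mol too high. Beside it goes a 1.5 kcal/mol reaction energy between the path's two minima. A single conformer and arrangement of the partners was followed, and a lower one may exist.

Now I move to the bonds. Wiberg bond orders and charges come from GFN2-xTB. I record a bond order of 0.36 for C7-S5 at the saddle point, a bond order of 1.45 for C7-C2 and a bond order of 1.26 for C2-C3.

One question is left: the distance between sulfur and carbon. I note C7-S5 of length 1.91 Å at the end of the path. Against that I set C7-S5 at 2.40 Å at the saddle point. The guess of 2.40 Å for C7-S5 proved right to the printed digit.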